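Consider what the drawing shows. In the ring of `O=c1o[cH:6][cH:9][c:8](C(F)(F)F)[cH:2]1`, C2 stands next to the carbonyl carbon, C6 is bonded to the ring oxygen, and C8 carries the trifluoromethyl group, with C9 between C8 and C6. Each of the two alkyne carbons of `C[C:4]#[C:3]C`, C3 and C4, carries a methyl group. The drawn product is `C[C:4]1=[C:3](C)[C@@H:6]2OC(=O)[C@H:2]1[C:8](C(F)(F)F)=[CH:9]2`, in which C2-C4 and C6-C3 are new bonds, while C8-C9 and C4-C3 are both double bonds. The step drawn here, read from left to right, is a Diels-Alder reaction of a 2-pyrone with an alkyne.

The forecaster reasoned that the lactone carbonyl and the trifluoromethyl group would both withdraw electron density from the ring. The forecaster judged C6 to be the more electrophilic end of the ring, whereas it thought C2 comparatively nucleophilic. The alkyne carbons were expected to engage C6 first, so C6-C3 should change before C2-C4. The forecaster expected both bonds to develop within one saddle point, so the path should run in one stage. It expected the transition state to be central. The forecaster argued that bending two linear carbons should push the barrier up. It reasoned that the loss of stabilization in the ring should add to that. It expected the trifluoromethyl group and the methyl groups to help through the orbitals of the two partners.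

For the discussion of the path, energies are given in electronic energy at B3LYP-D3(BJ)/def2-SVP in the gas phase, unless something else is named, and a barrier is counted from the complex of the two partners. The bond orders are of Wiberg's kind, in the IAO basis and the charges are IAO charges. The blind forecast that the path would run in one stage holds: the path runs in one stage.

For the forming bonds C2-C4 and C6-C3, at 26% of the stretch of the path in which the bonds change the electronic energy at B3LYP-D3(BJ)/def2-SVP in the gas phase is 24.6 kcal/mol above the complex of the two partners, with C2-C4 at 2.43 Å (bond order 0.16), C6-C3 at 2.36 Å (0.18).

Where does the transition state lie? The transition state comes at 40% of the stretch of the path in which the bonds change. The blind forecast that the transition state would be central does not hold: the two forming bonds have made 33% of their change in bond order at the transition state, on average: by that measure (under 40% early, over 60% late) it is early; where it lies on the way, in per cent of the stretch, is another measure.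

How high is the transition state? The calculation gives a 29.1 kcal/mol barrier in electronic energy above the complex of the two partners at ωB97M-V/def2-TZVP//B3LYP-D3(BJ)/def2-SVP in the gas phase. Beside it stands a 27.0 kcal/mol barrier in electronic energy above the complex of the two partners at B3LYP-D3(BJ)/def2-SVP in the gas phase. The blind forecast of 27.0 kcal/mol for the barrier in electronic energy above the complex of the two partners at B3LYP-D3(BJ)/def2-SVP in the gas phase came out exactly right, which counts as a hit.

Do C6-C3 and C2-C4 change together or one after the other? The blind forecast that C6-C3 would change before C2-C4 along the path has the numbers leaning its way: they put C6-C3 ahead, though not by enough on every measure for a firm call.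

For C2-C4 and C6-C3 again, at 77% of the stretch of the path in which the bonds change the electronic energy at B3LYP-D3(BJ)/def2-SVP in the gas phase is 3.8 kcal/mol above the complex of the two partners, with C2-C4 at 1.91 Å (bond order 0.73), C6-C3 at 1.76 Å (0.82). At 77% of that stretch the path is not yet at its end: the energy there lies 32.7 kcal/mol above the minimum at the product end of the path. The step as a whole has a reaction energy of -28.9 kcal/mol in electronic energy between the minima at the two ends of the path at B3LYP-D3(BJ)/def2-SVP in the gas phase.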